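Bonds to make and break in `C[C:8]#[N+:2][CH2-:4].C[C@H](Br)[CH:1]=[O:3]>>C[C@H](Br)[C@H:1]1[C:8](C)=[N:2][CH2:4][O:3]1`: C8-C1 and C4-O3 form, and C1-O3 drops to a single bond. The step drawn here, read from left to right, is a 1,3-dipolar cycloaddition of a nitrile ylide to a carbonyl group. Two molecules stand on the left. The nitrile ylide is a chain of three atoms, C8, N2 and C4, with a formal plus on N2 and a formal minus on C4, a methylene end. C8 carries a methyl group; it is triple-bonded to N2 in the ylide and double-bonded to N2 in the product. The partner is an aldehyde: C1 bears one hydrogen, is double-bonded to O3, and is attached to a stereocentre holding bromine, a methyl group and a hydrogen. One neutral molecule stands on the right, a five-membered ring of C1, C8, N2, C4 and O3. C1 is a new stereocentre there, and C4 is a methylene between N2 and O3. One set of geometries, optimised at B3LYP-D3(BJ)/def2-SVP, serves both levels; the energies are electronic, in the gas phase; reaction energies are differences between the separate, relaxed molecules of the two sides. This step's reaction energy is -58.0 kcal/mol at B3LYP-D3(BJ)/def2-SVP and -53.8 kcal/mol at B3LYP-D3(BJ)/def2-TZVP: the reaction energy shifts by +4.2 kcal/mol. Within the class, over 51 counted steps, shifts run from +3.8 kcal/mol to +7.0 kcal/mol in eight cases of ten, with a median of +4.8 kcal/mol; among those counted, this step lies inside that span. For a further step of this class, the reaction energy at B3LYP-D3(BJ)/def2-TZVP is estimated as the one at B3LYP-D3(BJ)/def2-SVP plus 4.8 kcal/mol, with a margin of 2.2 kcal/mol (how far the span above reaches from its median); the margin is on the shift between the two levels alone, not on how accurate either level is. For this step the rule yields -58.0 kcal/mol plus 4.8 kcal/mol, that is -53.2 kcal/mol; at B3LYP-D3(BJ)/def2-TZVP the calculation gives -53.8 kcal/mol, a gap of 0.6 kcal/mol, inside the margin. For steps of this kind the more reliable ωB97M-V/def2-TZVP puts the reaction energy about 11 kcal/mol lower than B3LYP-D3(BJ)/def2-TZVP does, which would make it about -65 kcal/mol for this step.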